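`CC(C)[C:1]#[N+:6][O-:9].C/[CH:7]=[CH:3]/C`

The ring of five reacting atoms at the saddle point runs C1, N6, O9, C3, C7 and back to C1, and this discussion takes that ring as its object: `CC(C)[C:1]#[N+:6][O-:9].C/[CH:7]=[CH:3]/C>>CC(C)[C:1]1=[N:6][O:9][C@H:3](C)[C@H:7]1C`. Three of these atoms come from the nitrile oxide `CC(C)[C:1]#[N+:6][O-:9]`, in which C1 carries an isopropyl group and is joined by a triple bond to N6, and N6 is joined by a single bond to O9. As drawn, N6 bears a formal positive charge and O9 a formal negative one. The other two atoms come from the alkene `C/[CH:7]=[CH:3]/C`, in which C7 and C3 share a double bond drawn trans, each carrying one methyl group and one hydrogen. The two alkene carbons are equivalent as drawn, so the drawing offers one constitution of the product whichever end meets C1.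

Reading across the arrow, two bonds form: C1-C7 joins the carbon end of the nitrile oxide to one alkene carbon, and O9-C3 joins its oxygen end to the other. C1-N6 drops to a double bond, and C7-C3 drops to a single bond. N6-O9 is drawn single on both sides of the arrow. The product `CC(C)[C:1]1=[N:6][O:9][C@H:3](C)[C@H:7]1C` contains a five-membered ring of one nitrogen, one oxygen and three carbons. N6 and O9 are neutral as drawn. C1 keeps the isopropyl group and carries a carbon-nitrogen double bond within the ring, while C3 and C7 each carry a methyl group and a hydrogen and are drawn as stereocentres.

How high is the barrier of this step?

Each number in a solvent rests on single points at the gas-phase geometries, in electronic energy at B3LYP-D3(BJ)/def2-SVP, and is set against the gas phase; the barrier is counted from the complex of the two partners; up to 0.5 kcal/mol counts as about the same. The computed step has a barrier of 16.1 kcal/mol in the gas phase. For acetonitrile, the conductor-like model raises the barrier by 0.6 kcal/mol; SMD raises it by 0.7 kcal/mol. For toluene, the conductor-like model raises the barrier by 0.3 kcal/mol; SMD raises it by 0.7 kcal/mol: the first counts as about the same as in the gas phase. Between the two solvents in the conductor-like model the barrier differs by 0.3 kcal/mol, which counts as about the same. Charges are IAO charges. The labelled atoms are C1, N6 and O9 of the nitrile oxide and C7 and C3 of the alkene; at them C1-C7 and O9-C3 form, C1-N6 drops to a double bond and C7-C3 drops to a single bond. Signs aside, the labelled atoms bear 0.20 e less charge at the transition state than at the reactant end of the path. Take 100 steps computed alike whose labelled atoms bear over 0.10 e less charge, signs aside, at the transition state: acetonitrile in the conductor-like model lowers the barrier in 31 of them, leaves it about the same in 38 and raises it in 31; this step is among the 31 with the higher barrier; in SMD acetonitrile raises this step's barrier.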